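In `C[N+:7]([BH3-:1])=[C:5](C1OCCO1)C1OCCO1>>C[N:7]([BH2:1])[CH:5](C1OCCO1)C1OCCO1`, H1-C5 forms. B1-H1 breaks in the same step: hydrogen H1 shifts from boron B1 to carbon C5, atoms that are both bound to nitrogen N7. The reactant is the adduct of borane with an imine of a ketone: B1 holds three hydrogens, H1 among them, and is bound to N7, which also carries a methyl group and is double-bonded to C5. As drawn, N7 bears a positive formal charge and B1 a negative one. C5 carries two identical cyclic acetal groups and no hydrogen. Each of these groups is a five-membered ring of three carbons and two oxygens, attached through the carbon that stands between the two oxygens. In the product C5-N7 drops to a single bond, C5 bears the former H1, and B1 bears two hydrogens, with neither N7 nor B1 carrying a formal charge.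

For this reaction's class there is a card (the numbers of one class's reactions, counted together), made from 57 reactions that we computed ourselves; as drawn, each is a hydride shift from boron to carbon in the Lewis adduct of a borane and an imine; without exception they start from the adduct of borane, dimethylborane, or another borane with a hydrogen on boron, and the N-methylimine of cyclobutanone, an imine of formaldehyde, an imine of acetone, or an N-methyl ketimine with two identical carbon groups on the imine carbon, and have their barrier counted from that adduct, not from the free reactants. The level is ωB97M-V/def2-TZVP//B3LYP-D3(BJ)/def2-SVP in the gas phase, the energies are electronic, and a barrier counts from the minimum at the reactant end of the path. The card's barriers have a median of 25.1 kcal/mol; eight of ten lie between 20.9 kcal/mol and 28.8 kcal/mol. Estimating each member by the median of all the others gives a mean absolute error of 2.6 kcal/mol, and 49% of the members come out within two kcal/mol. The estimate for this reaction is 25.1 kcal/mol: the median of the members beside it. Computed, this reaction's barrier comes to 23.9 kcal/mol. Against the card's middle eight tenths this barrier lies inside the span. At 1.2 kcal/mol too high, the estimate's miss is smaller than the card's mean error of 2.6 kcal/mol. At the saddle point, for H1-C5 the card's middle eight tenths run from 1.88 Å to 1.99 Å, the card's estimate is 1.92 Å, the calculated length 1.98 Å; for B1-H1 the card's middle eight tenths run from 1.25 Å to 1.27 Å, the card's estimate is 1.26 Å, the calculated length 1.26 Å.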